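I have this reaction, `C[B:1](C)[CH2:2][C:5](c1cccc(F)c1)=[O:6]>>C[B:1](C)[O:6][C:5](c1cccc(F)c1)=[CH2:2]`: what changes in it, and what can I say about its barrier?

Start with the bonds that have to be made and broken: B1-O6 forms and B1-C2 breaks. The step drawn here, read from left to right, is a 1,3-shift of boron from carbon to oxygen in an alpha-boryl ketone. Take the left-hand structure atom by atom. B1 carries three carbon substituents: two methyl groups and the methylene carbon C2. It has no bond to oxygen there. C2 bears two hydrogens and is joined on its other side to C5, the carbonyl carbon. C5 holds O6 through a double bond, and its third substituent is an aryl group. That group is a benzene ring of six carbons with a single fluorine, placed meta to the point of attachment. The two methyl groups stay on boron and the aryl group stays on C5, and none of their bonds changes.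

Two further bonds change their order. C2-C5, a single bond on the left, rises to a double bond. C5-O6 drops to a single bond.

Now the right-hand structure. What is new there is the B1-O6 bond and the C2-C5 double bond: O6 links B1 to C5, B1 bears two methyl groups and O6, and C2 is a methylene end. B1 has three bonds on each side of the arrow. No atom carries a formal charge in either structure, and the two structures are isomers.

On geometries from B3LYP-D3(BJ)/def2-SVP throughout: electronic energies in the gas phase, with barriers from the reactant at its lowest located minimum. Between B3LYP-D3(BJ)/def2-SVP and ωB97M-V/def2-TZVP this step's barrier moves by -0.9 kcal/mol: from 9.6 kcal/mol to 8.7 kcal/mol. For that change the class's median is -1.8 kcal/mol over 41 steps computed alike; eight of ten lie between -2.7 kcal/mol and -0.8 kcal/mol; this step lies inside that span. Add the class's median to a barrier at B3LYP-D3(BJ)/def2-SVP: in eight of ten or more of these steps the sum lay within 1.0 kcal/mol of the barrier at ωB97M-V/def2-TZVP; on a next step of the class allow for as much. This step's own sum, 7.8 kcal/mol, misses its barrier at ωB97M-V/def2-TZVP by 0.9 kcal/mol: within the allowance; with nothing added the two barriers lie 0.9 kcal/mol apart; this step is one of the 41 steps counted.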